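`C[N:7](C)C.C1C[CH:5]1[CH2:9][Cl:4]`

I start with what is drawn. One partner holds a three-membered ring. C5 is a ring carbon. It carries H5 and the methylene carbon C9. C9 carries Cl4. N7 carries three methyl groups.

The step as drawn is `C[N:7](C)C.C1C[CH:5]1[CH2:9][Cl:4]>>C[NH+:7](C)C.[Cl-:4].C1C[C:5]1=[CH2:9]`.

The step drawn here, read from left to right, is an E2 elimination from an alkyl halide with an amine as the base.

I read off the changes. N7-H5 forms. H5-C5 breaks. C9-Cl4 breaks. C5-C9 rises to a double bond. The ring stays closed in the drawing. The right side holds three species: the protonated amine, chloride and the ring with its exocyclic double bond.

Now, what would a reader of the structures alone expect? The forecaster reasoned that the amine was a weak base and that the ring carbon held H5 tightly. It expected C5 to pay an energy cost in flattening inside the ring. The forecaster judged the barrier from these costs. The forecaster reasoned that proton removal would be hard and that the solvent would assist the departing chloride. So C9-Cl4 should change earlier than H5-C5. It reasoned that positive character on C9 would then make H5 more acidic. The transition state should be late, since an exocyclic alkene on the ring and an ion pair would both be forming. The forecaster concluded that the changes would pass through a single transition state in one stage.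

Now the energies and the bonds. What follows is electronic energy at B3LYP-D3(BJ)/ma-def2-SVP (with p functions on hydrogen) in a conductor-like polarizable continuum model of acetonitrile wherever nothing else is named, with each barrier counted from the complex of the two partners; the geometries were optimised in that medium too. The bond orders are of Wiberg's kind, in the IAO basis and the charges are IAO charges.

I watch N7-H5, H5-C5 and C9-Cl4. At 23% of the stretch of the path in which the bonds change the electronic energy at B3LYP-D3(BJ)/ma-def2-SVP (with p functions on hydrogen) in a conductor-like polarizable continuum model of acetonitrile is 10.9 kcal/mol above the complex of the two partners, with N7-H5 at 1.74 Å (bond order 0.11), H5-C5 at 1.12 Å (0.78), C9-Cl4 at 2.12 Å (0.76).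

Where does the transition state lie? The transition state comes at 50% of the stretch of the path in which the bonds change. The blind forecast that the transition state would be late does not hold: judged by how far the bond changes have come, the transition state is central.

How high is it? The calculation gives a barrier in electronic energy above the complex of the two partners at B3LYP-D3(BJ)/ma-def2-SVP (with p functions on hydrogen) in a conductor-like polarizable continuum model of acetonitrile that comes to 19.3 kcal/mol. Beside it stands a barrier in electronic energy above the complex of the two partners at ωB97M-V/def2-TZVP//B3LYP-D3(BJ)/ma-def2-SVP (with p functions on hydrogen) in a conductor-like polarizable continuum model of acetonitrile that comes to 32.0 kcal/mol. For the height, the blind forecast of 25.0 kcal/mol for the barrier in electronic energy above the complex of the two partners at B3LYP-D3(BJ)/ma-def2-SVP (with p functions on hydrogen) in a conductor-like polarizable continuum model of acetonitrile came out 5.7 kcal/mol too high.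

I turn to H5, the atom in transit. Do its two bonds change together or one after the other? Along the path H5-C5 and N7-H5 change together.

Next I compare C9-Cl4 with N7-H5 at the saddle point. At the transition state, N7-H5 is less advanced than C9-Cl4.

Now C9-Cl4 against H5-C5: the blind forecast that C9-Cl4 would change before H5-C5 along the path stays open: the calculation does not settle it.

The forecast that the path would run in one stage holds: the path has a single stage.

I look at N7-H5, H5-C5 and C9-Cl4 once more. At 96% of the stretch of the path in which the bonds change the electronic energy at B3LYP-D3(BJ)/ma-def2-SVP (with p functions on hydrogen) in a conductor-like polarizable continuum model of acetonitrile is 4.1 kcal/mol above the complex of the two partners, with N7-H5 at 1.05 Å (bond order 0.76), H5-C5 at 1.86 Å (0.08), C9-Cl4 at 2.86 Å (0.04). At 96% of that stretch the path is not yet at its end: the energy there lies 10.2 kcal/mol above the minimum at the product end of the path. The path has a -6.1 kcal/mol reaction energy in electronic energy between the minima at the two ends of the path at B3LYP-D3(BJ)/ma-def2-SVP (with p functions on hydrogen) in a conductor-like polarizable continuum model of acetonitrile. B3LYP-D3(BJ)/ma-def2-SVP puts this step's reaction energy too low: on the same geometries ωB97M-V/def2-TZVP gives +3.1 kcal/mol. Whether the step is uphill or downhill therefore depends on the level.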